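How high is the barrier for this step? I start from the drawing. `[Pd:3]<-1([Br:5])(<-[P:4](c2ccccc2)(C)C)(<-[CH2:6]=[CH2:2]1)[c:1]1ccc2/C(=C\c3ccc(OCC)cc3)C(=O)Nc2c1>>[Pd:3]<-1<-2(<-[P:4](c3ccccc3)(C)C)([Br:5])[CH2:2][CH2:6][c:1]32cc2c(/C(C(N2)=O)=C\c2ccc(cc2)OCC)c[cH]31`. Palladium carries an aryl ring through C1, and ethylene sits on it side-on through C2 and C6. That ring bears a fused lactam and an ethoxyphenyl arm. The drawing shows an insertion of an alkene into a bond between palladium and an aryl carbon. In the starting complex Pd3 holds dimethylphenylphosphine and bromide. Behind both energies and geometries stands the neural network potential OrbMol v2. In the drawing C1-C6 forms while Pd3-C6 breaks and Pd3-C1 loosens. On Pd3, C1 lies opposite Br5 at the start and C2 opposite P4 at the end; forms with the ligands rearranged were not examined. At the start the alkene already lies near the plane of the other ligands, and the cost of turning it from an upright form is not counted.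

The forecaster was given the structures, the type of step, the method and a remark on the start, and no number. The forecaster reasoned that the alkene already sat beside C1 and opposite the phosphine, and that the aryl could shift straight onto C6. It judged bromide a weak opposing ligand for C1, which left the palladium-aryl bond short and strong, a bond that had to tilt rather than break. It reasoned that a neutral complex with electron-rich bromide and phosphine made a poorer acceptor than a cationic centre, and it expected a less activated alkene and a moderately high barrier. It judged sterics a minor matter, with unhindered ethylene and a small, remote phosphine. It expected the fairly electron-rich aryl ring to shift readily, turning perpendicular to the plane of the other ligands while its pi cloud assisted the move. It expected a tight cyclic saddle point in which the metal still held the ipso carbon and Pd3-C1 stretched only slightly. It reasoned that trading an alkene pi bond and a metal-aryl bond for a carbon-carbon sigma bond and a metal-alkyl bond, with the arene partly refilling the vacated site, made the step exothermic.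

Now I turn to the computed geometry, starting with the new bond. At the saddle point C1-C6 comes to 1.98 Å; it is 2.72 Å before the step and 1.52 Å after the step. For C1-C6 at the transition state the guess stood at 2.03 Å, 0.05 Å too long. C2-C6 is 1.35 Å before the step, 1.42 Å at the saddle and 1.52 Å after the step. Next I check the metal. Pd3-C1 moves from 2.01 Å before the step to 2.10 Å at the transition state. On Pd3-C1 in the transition structure the forecaster offered 2.13 Å, which is 0.03 Å too long. The angle C1-Pd3-C2 runs from 108° before the step to 90° at the transition state. Pd3-C6 runs from 2.35 Å before the step to 2.32 Å at the transition state and to 2.71 Å after the step. At the transition state Pd3-C2 is 2.08 Å, after the step 2.03 Å. Pd3-P4 is 2.27 Å before the step, 2.33 Å in the transition state and 2.42 Å after the step. Pd3-Br5 passes from 2.54 Å through 2.47 Å in the transition state to 2.45 Å. The ring that moved stays on Pd3 at the end, side-on through C1 and its neighbour.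

OrbMol v2 aims to copy ωB97M-V/def2-TZVPD, and a small network taught at that level on similar steps corrected the electronic energies. I turn to the energies last. Numbers mean gas-phase electronic energy, counted from the first minimum. This step carries an activation barrier of 14.3 kcal/mol. The barrier belongs to one initial conformer. The guess for the barrier, 19.0 kcal/mol, came out 4.7 kcal/mol too high. The second minimum sits 8.6 kcal/mol below the first. The same profile gives a barrier of 22.9 kcal/mol for the way back. For the end minus the start the guess stood at -10.0 kcal/mol, 1.4 kcal/mol too low.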